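`O=[C:2]=[CH:1]F.COCC[CH:6]=[O:3]`

The question is which bonds change when a fluoroketene adds to an aldehyde that carries a methoxy-ended chain, and how high the barrier of that step stands.

Fluorine sits directly on C1, the terminal carbon of the ketene, which also carries one hydrogen. Its neighbour C2 is the central ketene carbon, double-bonded to C1 on one side and to its own oxygen on the other. On the second partner, C6 is the aldehyde carbon: it is double-bonded to O3 and carries one hydrogen and a chain of two methylene groups that ends in a methoxy group. The reaction as drawn is `O=[C:2]=[CH:1]F.COCC[CH:6]=[O:3]>>COCC[C@H:6]1[C@@H:1](F)[C:2](=O)[O:3]1`.

Reading the two sides against each other gives the connectivity. The product holds a four-membered ring of C1, C2, O3 and C6, a beta-lactone. Two bonds form, C1-C6 and C2-O3. The other two ring bonds exist already in the partners: C1-C2 drops to a single bond from the double bond of the ketene, and C6-O3 drops to a single bond from the double bond of the aldehyde. The oxygen outside the ring stays on C2, which is now the carbonyl carbon of the lactone. C1 then bears fluorine, hydrogen, C2 and C6, while C6 bears hydrogen, the chain, C1 and O3. Each of the two has four different substituents, so the product as drawn has two stereocentres. The bonds of the chain stay as they are in reactant and product.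

How high is the saddle point between these structures?

Energies are electronic, at B3LYP-D3(BJ)/def2-SVP; the barrier is counted from the complex of the two partners; each number in a solvent rests on single points at the gas-phase geometries and is set against the gas phase; 0.5 kcal/mol or less counts as about the same. The calculation gives this step a barrier of 17.7 kcal/mol in the gas phase. The fluorine stays on C1 and the chain stays on C6 in reactant and product alike. Acetonitrile lowers the barrier by 1.5 kcal/mol in the conductor-like model and lowers it by 2.0 kcal/mol in SMD. The hydrogen on C6 also stays in place in the drawn product. Toluene lowers the barrier by 0.8 kcal/mol in the conductor-like model and lowers it by 0.9 kcal/mol in SMD. Of the two solvents in the conductor-like model, acetonitrile gives the lower barrier, by 0.7 kcal/mol. By charge is meant the IAO charge. The labelled atoms are C1, the fluorine-bearing ketene carbon, C2, the central ketene carbon, and O3 and C6, the oxygen and carbon of the aldehyde group; at them C1-C6 forms, C2-O3 forms, C1-C2 drops to a single bond and C6-O3 drops to a single bond. Signs aside, the labelled atoms bear 0.15 e less charge at the transition state than at the reactant end of the path. Of every 100 steps computed alike whose labelled atoms bear over 0.10 e less charge, signs aside, at the transition state, acetonitrile in the conductor-like model lowers the barrier in 31, leaves it about the same in 38 and raises it in 31: this step is one of the 31 with the lower barrier; in SMD acetonitrile lowers this step's barrier.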